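Two bonds have to be made in `CC(C)/[CH:3]=[S+:9]/[O-:4].c1csc([CH:1]=[CH2:6])c1>>CC(C)[C@H:3]1[S:9][O:4][C@@H:1](c2cccs2)[CH2:6]1`: C3-C6 and O4-C1. Neither exists at the left of the arrow, and a sceptic checks that by reading the drawing atom by atom. In `CC(C)/[CH:3]=[S+:9]/[O-:4]`, C3 carries the isopropyl group and a hydrogen and is joined to S9 by a double bond; S9 in turn holds O4, and the formal charges stand as plus on S9 and minus on O4. In `c1csc([CH:1]=[CH2:6])c1`, C1 carries the thiophene ring and a double bond to C6, the methylene end. Take the labels round the ring of `CC(C)[C@H:3]1[S:9][O:4][C@@H:1](c2cccs2)[CH2:6]1`: C3, S9, O4, C1, C6 and back to C3, five atoms in all, with S9 now uncharged. C3-S9 drops to a single bond. C6-C1 drops to a single bond. S9-O4 is drawn single on both sides, and the drawing alone says nothing further about it. How the two new bonds share out the path, and how high the way is, the drawing leaves open.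

The step drawn here, read from left to right, is a 1,3-dipolar cycloaddition of a sulfine (a thiocarbonyl oxide) to an alkene.

A number needs its terms stated. Unless something else is named, an energy here is an electronic energy at B3LYP-D3(BJ)/def2-SVP in the gas phase, and a barrier is counted from the complex of the two partners. Bond orders need theirs too: charges are IAO charges and bond orders are Wiberg bond orders in the IAO basis.

Take the pairs C3 and C6, O4 and C1. How far apart are they at the opening point worth checking? At 25% of the stretch of the path in which the bonds change the electronic energy at B3LYP-D3(BJ)/def2-SVP in the gas phase is 12.3 kcal/mol above the complex of the two partners, with C3-C6 at 2.28 Å (bond order 0.26), O4-C1 at 2.62 Å (0.11).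

Where, then, does the transition state lie? The transition state comes at 35% of the stretch of the path in which the bonds change. How high does it stand? The calculation finds a barrier in electronic energy above the complex of the two partners at B3LYP-D3(BJ)/def2-SVP in the gas phase that comes to 13.5 kcal/mol. Beside it stands a barrier in electronic energy above the complex of the two partners at ωB97M-V/def2-TZVP//B3LYP-D3(BJ)/def2-SVP in the gas phase that comes to 22.2 kcal/mol.

How far have C3-C6 and O4-C1 come there? The two forming bonds have made 32% of their change in bond order at the transition state, on average: by that measure (under 40% early, over 60% late) it is early; where it lies on the way, in per cent of the stretch, is another measure. Which of the two has come further at that point? C3-C6 is further along than O4-C1 at the transition state.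

Do C3-C6 and O4-C1 change together, or one after the other? Along the path O4-C1 lags behind C3-C6. At which points of the stretch does each bond reach the middle of its change? C3-C6 is half changed at 37% of the stretch of the path in which the bonds change, and O4-C1 is half changed at 72% of that stretch.

Has O4-C1 become a bond at the final point to check, and what of C3-C6? At 99% of the stretch of the path in which the bonds change the electronic energy at B3LYP-D3(BJ)/def2-SVP in the gas phase is 22.0 kcal/mol below the complex of the two partners, with C3-C6 at 1.55 Å (bond order 0.99), O4-C1 at 1.60 Å (0.83). The point at 99% of that stretch is not the path's end: its energy stands 8.3 kcal/mol above the minimum at the product end of the path. The computed step has a reaction energy of -30.3 kcal/mol in electronic energy between the minima at the two ends of the path at B3LYP-D3(BJ)/def2-SVP in the gas phase. A basis as small as def2-SVP describes oxidised sulfur poorly. B3LYP-D3(BJ)/def2-SVP puts this step's reaction energy too low: on the same geometries ωB97M-V/def2-TZVP gives -26.3 kcal/mol.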